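In `CC[S:9]([CH2:4][CH3:5])=[N:1]S(=O)(=O)c1ccccc1F` the sulfur S9 carries two ethyl groups, and one of them is the reacting one: its methylene carbon C4 is bonded to S9, and its methyl carbon C5 bears H5. Next to S9 stands N1, joined to it by a drawn double bond, and N1 carries a sulfonyl group on a benzene ring with a fluorine ortho to that group. The reaction as drawn is `CC[S:9]([CH2:4][CH3:5])=[N:1]S(=O)(=O)c1ccccc1F>>[CH2:5]=[CH2:4].CC[S:9][NH:1]S(=O)(=O)c1ccccc1F`. As drawn, from left to right, this step is a syn elimination of a sulfilimine over five centres, the nitrogen taking the beta hydrogen, giving an alkene and a sulfenamide. On the left stands one molecule, the sulfilimine. On the right stand two: ethene, `[CH2:5]=[CH2:4]`, built from C4 and C5 and their remaining hydrogens, and the sulfenamide `CC[S:9][NH:1]S(=O)(=O)c1ccccc1F`, which holds S9, N1, H5 and the sulfonyl group. H5 is bonded to C5 on the left and to N1 on the right: H5-C5 breaks, and H5-N1 is the new bond. C4-S9 breaks as well, which parts the two carbons from the sulfur. C5-C4, a single bond in the ethyl group, rises to a double bond in ethene. The sulfur-nitrogen link is drawn double on the left and single on the right. The sulfonyl group stands directly on N1, the atom that takes H5. Neither carbon of the reacting ethyl group bears a substituent other than hydrogen, apart from the link between C4 and S9. Every atom is drawn without a formal charge on both sides. In this class one molecule becomes two; both reaction energies are differences between the separate, relaxed molecules of the two sides, product side less reactant side; energies, geometries and harmonic frequencies alike come from B3LYP-D3(BJ)/def2-SVP, gas phase. This step has an electronic reaction energy of 2.1 kcal/mol; with zero-point energy it stands at -0.9 kcal/mol: a correction of -3.0 kcal/mol. Zero-point energy is what vibrations hold even at absolute zero, and the correction is its change from the reactant side to the product side; two molecules made from one have fewer vibrations together than the one had. Class aside, over 8,900 computed steps in which one molecule becomes two, none larger than 27 non-hydrogen atoms, the corrections have -3.7 kcal/mol as their median, and four in five of them lie from -5.0 kcal/mol to -2.4 kcal/mol; without a class to go by, the rule by the count of molecules gives the estimate: the electronic reaction energy less 3.7 kcal/mol, with a margin of 1.3 kcal/mol. Narrowed to this class (95 counted steps) the median correction is -2.6 kcal/mol and four in five fall between -3.0 kcal/mol and -2.3 kcal/mol; the step told here stands at the lower end of that range. The class's own rule puts the reaction energy with zero-point energy of a further step of the class at its electronic reaction energy less 2.6 kcal/mol, margin 0.4 kcal/mol (how far that range reaches from its median: at least four in five of the counted steps stay within that margin); the two margins come from how far the corrections scatter; the error of the level itself is in neither. This step by the count of molecules: -1.6 kcal/mol, against -0.9 kcal/mol from the calculation, a gap of 0.7 kcal/mol, inside the count's margin of 1.3 kcal/mol. The class's rule yields 2.1 kcal/mol less 2.6 kcal/mol, that is -0.5 kcal/mol, and leaves 0.4 kcal/mol to the computed -0.9 kcal/mol: inside the class's margin of 0.4 kcal/mol; of the two the class's rule lands nearer. This step's electronic reaction energy is better taken from ωB97M-V/def2-TZVP, which on the same geometries gives +6.2 kcal/mol. With zero-point energy that makes +3.2 kcal/mol, which is uphill, not downhill.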